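The question is what changes between the two sides of `C[C:3](=O)[O:7]/[CH:5]=[N:4]/c1ccccc1>>C[C:3](=O)[N:4](c1ccccc1)[CH:5]=[O:7]`. N4-C3 has to be made and O7-C3 has to be broken. The step drawn here, read from left to right, is a Mumm rearrangement. The reactant is an open chain built on the three-atom link O7, C5 and N4, with an acetyl group at one end and a phenyl ring at the other. C3 is the carbonyl carbon of that acetyl group: it carries a methyl group and a doubly bonded oxygen, and its third partner on this side is O7. O7 is singly bonded to both C3 and C5. C5 carries one hydrogen and is doubly bonded to N4, and N4 has the phenyl ring as its other partner. The product is an imide: N4 is a neutral nitrogen with three single bonds, to the phenyl ring, to C3 and to C5. C3 is a carbonyl carbon here too, with N4 as its new partner in the place of O7. C5 is the carbon of a formyl group, and O7 is the oxygen of that group, with C5 as its one partner. C5-O7 rises to a double bond, and C5-N4 drops to a single bond. One set of geometries, optimised at B3LYP-D3(BJ)/def2-SVP, serves both levels; electronic energies in the gas phase are used throughout; a reaction energy is the difference between the reactant and the product, each at its lowest located minimum. This step's reaction energy reads -15.1 kcal/mol at B3LYP/def2-SVP and -17.5 kcal/mol at B3LYP-D3(BJ)/def2-SVP: the reaction energy shifts by -2.4 kcal/mol. Among the 147 steps counted for this class, shifts run from -3.3 kcal/mol to -1.1 kcal/mol in eight cases of ten, with a median of -2.5 kcal/mol; among those counted, this step lies inside that span. Given a further step of the class, the estimate of the reaction energy at B3LYP-D3(BJ)/def2-SVP is the value at B3LYP/def2-SVP less 2.5 kcal/mol, allowing 1.4 kcal/mol (how far that span reaches from its median); it is the shift's spread that the margin measures: how near either level comes to the true value is another matter. Applied to this step, the rule turns -15.1 kcal/mol into -17.6 kcal/mol (less 2.5 kcal/mol); the calculation at B3LYP-D3(BJ)/def2-SVP has -17.5 kcal/mol, 0.1 kcal/mol away, inside the margin.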